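`O=[C:2]=[CH:9]F.CCC(C)=[C:6]=[O:5]`

Fluorine and hydrogen sit on C9 of the ketene `O=[C:2]=[CH:9]F`, and C9 is joined by a double bond to C2, which carries a double bond to an unlabelled oxygen. In the ketene `CCC(C)=[C:6]=[O:5]`, C6 stands between O5 and an unlabelled carbon, and that carbon bears a methyl group and an ethyl group. The product as drawn is `CC/C(C)=[C:6]1/[C@H:9](F)[C:2](=O)[O:5]1`. As drawn, from left to right, this step is a [2+2] cycloaddition of two ketenes to a 4-alkylidene beta-lactone (the diketene type). Each reactant brings two atoms to the reaction. C2 and C9 are the reacting pair of the fluorine-bearing ketene, a carbon-carbon double bond; C6 and O5 are the reacting pair of the alkyl-bearing ketene, a carbon-oxygen double bond. The fluorine and hydrogen on C9 stand directly on a reacting atom, and the methyl and ethyl groups stand one atom away from C6, on the carbon next to it. The new bond C9-C6 joins the fluorine-bearing carbon of one ketene to the carbon next to O5 in the other. The other new bond, C2-O5, joins the carbon next to C9 to the oxygen of the alkyl-bearing ketene. C9-C2 drops to a single bond, and C6-O5 drops to a single bond. Both of these atom pairs stay bonded, and no bond breaks as drawn. Two double bonds stand unchanged: the one from C2 to its unlabelled oxygen and the one from C6 to the carbon bearing methyl and ethyl. New in the product is a four-membered ring with one oxygen among its ring atoms. In it, O5 is bonded to C2 and C6; C2 bears O5, C9 and its carbonyl oxygen; C6 bears O5, C9 and an exocyclic double bond; and C9, a stereocentre as drawn, bears fluorine, hydrogen, C2 and C6. In this class two molecules meet at the saddle point; level, geometries and harmonic frequencies: B3LYP-D3(BJ)/def2-SVP; ideal gases, 298.15 K, 1 atm each; barriers count from the separated molecules. Added here are the changes in zero-point energy and thermal enthalpy and the entropy term, which is minus the temperature times the change in entropy. This reaction's barrier: 12.0 kcal/mol in electronic energy, 25.5 kcal/mol in free energy; the correction is +13.5 kcal/mol. Two molecules become one unit at the saddle point, so free motion turns into vibration: the entropy term alone comes to +13.0 kcal/mol. 272 reactions counted for the class: a median correction of +14.0 kcal/mol, four in five between +13.1 kcal/mol and +14.9 kcal/mol; here it lies inside that range. Adding 14.0 kcal/mol to the electronic barrier of each of these reactions gave the one in free energy to within 0.9 kcal/mol in at least four cases in five: the margin to keep. This reaction's own sum, 26.0 kcal/mol, misses the computed 25.5 kcal/mol by 0.5 kcal/mol: inside the margin.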